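The bonds to be made and broken are read from the labels on the two sides of `CS/[C:6](=[CH:7]/C)[O:3][B:5](C)C.C[CH:4]=[O:9]>>CS[C:6]([C@@H:7](C)[C@H:4](C)[O:9][B:5](C)C)=[O:3]`. The step drawn here, read from left to right, is an aldol addition of a boron enolate to an aldehyde over a ring of six in which boron passes from the enolate's oxygen to the aldehyde's. On the product side C7-C4 and B5-O9 are new bonds, and O3-B5 is lost. The left side holds two molecules. One is the boron enolate, in which C6 carries a methylthio group, O3 and a double bond to C7; C7 bears a methyl group and a hydrogen, and B5, bonded to O3, bears two methyl groups. The other is acetaldehyde, whose carbonyl carbon C4 bears a methyl group and a hydrogen and is double-bonded to O9. The right side holds one molecule, a methyl thioester whose carbon chain runs from C6 through C7 to C4. In this molecule C7-C6 drops to a single bond, O9-C4 drops to a single bond, and C6-O3 rises to a double bond. C7 now bears a methyl group, a hydrogen and C4, and C4 bears a methyl group, a hydrogen and O9. C7 and C4 are both stereocentres of the product, each drawn with a defined configuration; neither is a stereocentre in the reactants. Electronic energies in the gas phase are used throughout; each reaction energy is taken between the separate, relaxed molecules of the two sides; both levels are run on one set of geometries, from B3LYP-D3(BJ)/def2-SVP. From B3LYP/def2-SVP to B3LYP-D3(BJ)/def2-SVP this step's reaction energy goes from -33.6 kcal/mol to -39.4 kcal/mol: the reaction energy shifts by -5.8 kcal/mol. In this class, with 54 steps counted, the same change of level shifts the reaction energy by -5.6 kcal/mol in the median, by -7.0 kcal/mol to -2.9 kcal/mol in eight of ten; this step is among those counted and lies inside that span. For a further step of this class, take 5.6 kcal/mol off its reaction energy at B3LYP/def2-SVP to estimate the one at B3LYP-D3(BJ)/def2-SVP, allowing 2.7 kcal/mol (how far that span reaches from its median); the margin is on the shift between the two levels alone, not on how accurate either level is. For this step the rule yields -33.6 kcal/mol less 5.6 kcal/mol, that is -39.2 kcal/mol; the calculation at B3LYP-D3(BJ)/def2-SVP has -39.4 kcal/mol, 0.2 kcal/mol away, inside the margin.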